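Question: which bonds change in this step, between which atoms, and what barrier does the calculation assign to it? As drawn in `CCC(=O)[C:3](=[CH2:1])[CH2:9][O:8][S@@:4](C)=O>>CCC(=O)[C:3]([CH2:1][S@:4](C)(=O)=[O:8])=[CH2:9]`, C3 bears a propanoyl group through its carbonyl carbon, is doubly bonded to the terminal methylene C1 and is singly bonded to the methylene C9. C9 carries O8, and O8 is joined to S4, which also bears a methyl group and a doubly bonded oxygen. The step drawn here, read from left to right, is a [2,3] rearrangement of an allyl sulfinate to an allyl sulfone. The reactant is `[CH2:1]=[C:3]([CH2:9][O:8][S@@:4](C)=O)C(=O)CC`, and C1, C3 and C9 make up its allyl unit, with oxygen on C9. The new bond C1-S4 forms, and C9-O8 breaks. C3-C9 rises to a double bond, and C1-C3 drops to a single bond. O8-S4 rises to a double bond. At the saddle point the reacting atoms C1, C3, C9, O8 and S4 form a ring of five atoms. The product is `[CH2:9]=[C:3]([CH2:1][S:4](C)(=O)=[O:8])C(=O)CC`, in which C1 is a methylene between S4 and C3, and C9 is the terminal methylene on C3. S4 bears three substituents in the reactant and four in the product. All barriers rest on electronic energies from B3LYP-D3(BJ)/def2-SVP; barriers are heights above the reactant at its lowest located minimum; the structures are the gas-phase ones throughout, and a solvent model is laid on them in single-point calculations. The barrier of this step is 29.8 kcal/mol in a conductor-like polarizable continuum model of acetonitrile, 30.2 kcal/mol in the SMD (solvation model based on density) continuum model of acetonitrile: a change of +0.4 kcal/mol. In the class as counted, 96 steps, the shifts centre on a median of +0.5 kcal/mol, with eight of ten inside +0.3 kcal/mol to +0.9 kcal/mol; this step, itself counted, lies within that span. If a further step of this class is in question, to get the barrier in the SMD model of acetonitrile, add 0.5 kcal/mol to the one in the conductor-like model of acetonitrile; the margin on that is 0.4 kcal/mol (so far does the span reach from its median); such a margin leaves each model's own error aside; more than half of the median shift is margin here (0.4 kcal/mol of 0.5 kcal/mol): the direction carries to a further step, the size much less so. This step's barrier by the rule is 29.8 kcal/mol plus 0.5 kcal/mol, which is 30.3 kcal/mol, beside 30.2 kcal/mol computed in the SMD model of acetonitrile; the gap, 0.1 kcal/mol, lies inside the margin; the barrier in the conductor-like model of acetonitrile, left as it is, lies 0.4 kcal/mol from the value computed in the SMD model of acetonitrile.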